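`O=C[C@@H]1C[C@@H:6]1[OH:8]`

Which bonds have to be made and broken among H8, H6, C6 and O8 in `O=C[C@@H]1C[C@@H:6]1[OH:8]>>[H][H].O=C[C@@H]1C[C:6]1=[O:8]`? The bonds that change in this step: a hydrogen-hydrogen bond forms, a carbon-hydrogen bond breaks, a hydrogen-oxygen bond breaks and a carbon-oxygen single bond becomes a double bond; the members of its class, steps that start from one molecule, drawn from two public data sets and recomputed here, share this pattern. The class takes in which changing bonds share an atom and leaves out all else in a structure; in size the members go up to 9 non-hydrogen atoms.

What is the starting molecule? It is a single molecule built on a three-membered carbon ring. One ring carbon carries a formyl group, the second is a methylene, and the third is C6. The formyl-bearing carbon and C6 are drawn as stereocentres.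

Where do the reacting hydrogens sit? H6 stands directly on C6, and H8 stands on O8, the oxygen of a hydroxyl group. C6 carries four single bonds: to H6, to O8 and to its two ring neighbours.

How do the changes divide among these atoms? C6-H6 breaks and O8-H8 breaks, and C6 and O8 each part with one hydrogen. H8-H6 forms between these two hydrogens, and O8-C6 rises to a double bond.

What is new in the products? One product is the hydrogen molecule, a free H8-H6 unit. The other is a ketone in the three-membered ring: C6 now bears a double bond to O8 and carries no hydrogen, and O8 carries none either. C6 is drawn as no stereocentre in this product.

What do the reacting atoms form at the saddle point? H8, H6, C6 and O8 make up a ring of four atoms there.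

The two barriers told here count from the minimum at the reactant end of the path; in this class one molecule passes through the saddle point; all at B3LYP-D3(BJ)/def2-SVP, geometries and harmonic frequencies too, as an ideal gas at 298.15 K and 1 atm. Zero-point energy, thermal enthalpy and entropy all change on the way up; the first two changes, and minus the temperature times the third, make the electronic barrier a free energy of activation. This step's barrier goes from 96.6 kcal/mol in electronic energy to 90.0 kcal/mol in free energy: by -6.6 kcal/mol. -0.1 kcal/mol is the entropy term by itself: translation and nearly all rotation of the single molecule carry through to the saddle point unchanged.

102 of this class's steps give a median correction of -5.9 kcal/mol; their middle four fifths span -6.9 kcal/mol to -5.4 kcal/mol; the step told here lies inside that range. With 5.9 kcal/mol taken off, the electronic barrier met the barrier in free energy within 1.0 kcal/mol in at least four of five counted steps; the same serves for a further step of the class. What the median correction gives here, 90.7 kcal/mol, misses the computed 90.0 kcal/mol by 0.7 kcal/mol: inside the margin.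

How often such an estimate holds was counted on some computed cases of the class; for further cases it may hold less often.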